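What happens between this bromodiene and this chloroquinone, bond by bond, and how high is the barrier?

Start with the reaction as drawn, `Br[C:2]([CH:4]=[CH2:9])=[CH2:3].O=C1C=CC(=O)[CH:8]=[C:5]1Cl>>O=C1C=CC(=O)[C@@H:8]2[CH2:9][CH:4]=[C:2](Br)[CH2:3][C@:5]12Cl`, and look at what sits on the reacting atoms. As drawn, from left to right, this step is a Diels-Alder reaction.

One molecule, `[CH2:9]=[CH:4][C:2](=[CH2:3])Br`, is the diene: a chain of four carbons running C3, C2, C4, C9, with a double bond C2-C3, a double bond C9-C4, and the single bond C4-C2 between them. Bromine sits on C2, an inner carbon of the chain, and its neighbour C4 bears one hydrogen. C3 and C9 are the two methylene ends. The other molecule, `O=C1C=CC(=O)[C:5](Cl)=[CH:8]1`, is a six-membered ring with two carbonyl groups set opposite each other. Its reacting double bond is C8-C5. Chlorine sits on C5, C8 bears one hydrogen, and each of these two carbons is bonded to a carbonyl carbon of the ring. The remaining double bond of the ring takes no part.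

Two bonds form: C9-C8 and C3-C5. The methylene end attached to the bromine-bearing carbon thus bonds to the chlorine-bearing carbon. C9-C4 drops to a single bond, and C2-C3 drops to a single bond. C4-C2 rises to a double bond. C8-C5 drops to a single bond. At the saddle point the reacting atoms form a ring of six atoms, and the transition state is endo.

The product, `O=C1C=CC(=O)[C@@:5]2(Cl)[CH2:3][C:2](Br)=[CH:4][CH2:9][C@@H:8]12`, has a new six-membered ring that shares C8-C5 with the old ring. C5 now bears chlorine on a carbon with four bonds to heavy atoms, C8 bears its hydrogen, and C2 holds bromine on the new double bond.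

Both barriers are electronic energies in the gas phase, counted from the separated molecules, on geometries from B3LYP-D3(BJ)/def2-SVP. Between B3LYP-D3(BJ)/def2-SVP and ωB97M-V/def2-TZVP this step's barrier moves by +7.0 kcal/mol: from 7.6 kcal/mol to 14.6 kcal/mol. In its class, 3,831 steps computed alike, the same change comes to +6.7 kcal/mol in the median and to between +4.2 kcal/mol and +8.0 kcal/mol in eight of ten: this step lies inside that span. In eight of ten or more of these steps the class's median, added to the barrier at B3LYP-D3(BJ)/def2-SVP, gave the barrier at ωB97M-V/def2-TZVP to within 2.5 kcal/mol: on a next step of the class computed alike allow for that much. For this step too the sum came within the allowance: 14.3 kcal/mol, 0.3 kcal/mol from its barrier at ωB97M-V/def2-TZVP.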